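Notes to self on the ring closure of `C/[C:2](N)=[CH:3]/C[N:9]=[C:4]=O` to `C[C@@:2]1(N)[C:4](=O)[N:9]2C[C@@H:3]21`.

Start with what sits where. C2 is one end of the alkene and carries a methyl group and an amino group. C3 is the other alkene carbon; it has one hydrogen and a methylene group. That methylene links C3 to N9, the nitrogen of the isocyanate, and N9 is doubly bonded to C4, which in turn carries the terminal oxygen. So the two reacting double bonds belong to one chain, with a single carbon between C3 and N9.

Now the bonds. C2-C4 forms and C3-N9 forms. C2-C3 drops to a single bond, and N9-C4 drops to a single bond, while the carbon-oxygen double bond on C4 stays drawn as it was. In the product C2, C3, N9 and C4 make a four-membered ring with the carbonyl group on C4, and C3, N9 and the methylene carbon make a three-membered ring sharing the C3-N9 edge. At the saddle point the reacting atoms form a ring of four atoms.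

Conventions for everything below: the level is B3LYP-D3(BJ)/def2-SVP in the gas phase and the energies are given in electronic energy, unless something else is named; a barrier is counted from the minimum at the reactant end of the path.

What I want to keep from this: how high is the climb at the geometry's own level, how much energy separates the two minima, and how does each number move when only the level is changed? The stationary points were optimised once; the other levels are single points on them.

For the geometry's own level the calculation gives a barrier of 62.7 kcal/mol in electronic energy above the minimum at the reactant end of the path at B3LYP-D3(BJ)/def2-SVP in the gas phase. Across the path it gives a reaction energy of 41.7 kcal/mol in electronic energy between the minima at the two ends of the path at B3LYP-D3(BJ)/def2-SVP in the gas phase.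

Next, the same functional and basis set with the dispersion correction left off. The calculation gives a barrier of 63.8 kcal/mol in electronic energy above the minimum at the reactant end of the path at B3LYP/def2-SVP//B3LYP-D3(BJ)/def2-SVP in the gas phase, and at B3LYP-D3(BJ)/def2-SVP, in electronic energy, the D3(BJ) dispersion term lowers the barrier, counted from the minimum at the reactant end of the path, by 1.1 kcal/mol. For the two ends it gives a reaction energy of 42.4 kcal/mol in electronic energy between the minima at the two ends of the path at B3LYP/def2-SVP//B3LYP-D3(BJ)/def2-SVP in the gas phase.

Then the first of the two levels with the triple-zeta basis set. Here the calculation gives a barrier of 62.7 kcal/mol in electronic energy above the minimum at the reactant end of the path at M06-2X/def2-TZVP//B3LYP-D3(BJ)/def2-SVP in the gas phase. As for the shift, going from B3LYP-D3(BJ)/def2-SVP to M06-2X/def2-TZVP//B3LYP-D3(BJ)/def2-SVP, in electronic energy in the gas phase, moves the barrier, counted from the minimum at the reactant end of the path, by 0.0 kcal/mol, which counts as about the same. The two minima come out with a reaction energy of 35.0 kcal/mol in electronic energy between the minima at the two ends of the path at M06-2X/def2-TZVP//B3LYP-D3(BJ)/def2-SVP in the gas phase.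

Finally the remaining level. The calculation gives a barrier of 59.5 kcal/mol in electronic energy above the minimum at the reactant end of the path at ωB97M-V/def2-TZVP//B3LYP-D3(BJ)/def2-SVP in the gas phase, along with a reaction energy of 33.1 kcal/mol in electronic energy between the minima at the two ends of the path at ωB97M-V/def2-TZVP//B3LYP-D3(BJ)/def2-SVP in the gas phase. Against the geometry's own level, going from B3LYP-D3(BJ)/def2-SVP to ωB97M-V/def2-TZVP//B3LYP-D3(BJ)/def2-SVP, in electronic energy in the gas phase, lowers the barrier, counted from the minimum at the reactant end of the path, by 3.2 kcal/mol.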